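Read off the structures first: `Fc1c[c:9]([O:3][CH2:10][CH:2]=[CH2:5])[cH:8][cH:6][cH:11]1>>FC1=C[C:9](=[O:3])[C@@H:8]([CH2:5][CH:2]=[CH2:10])[CH:6]=[CH:11]1`. The starting material is an allyl aryl ether with a fluorine on the ring, and the product is a cyclohexadienone that carries the allyl group on the ring carbon next to the carbonyl. One bond forms, C8-C5, and one bond breaks, O3-C10.

Reactant end of the path, transition state, product end: in that order, the labelled atoms' IAO charges, at B3LYP-D3(BJ)/def2-SVP, in e: C8 -0.19, -0.16, -0.16; C9 0.21, 0.27, 0.35; O3 -0.33, -0.45, -0.42; C10 -0.04, -0.14, -0.29; C2 -0.14, -0.16, -0.11; C5 -0.28, -0.20, -0.22; C6 -0.12, -0.12, -0.09; C11 -0.21, -0.19, -0.19. O3 is the ether oxygen, joined to the ring on one side and to the allyl methylene C10 on the other, and on the way to the transition state O3 and C10 have become more negative by 0.12 e and 0.10 e: the two largest such shifts among the labelled atoms.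

Once more in the order reactant end of the path, transition state, product end, the bonds that change have these Wiberg orders (IAO basis, at B3LYP-D3(BJ)/def2-SVP): C8-C5 0.00, 0.37, 0.94; O3-C10 0.94, 0.30, 0.01; C9-O3 1.07, 1.44, 1.78; C10-C2 1.02, 1.51, 1.96; C8-C9 1.34, 1.17, 0.95; C2-C5 1.97, 1.43, 1.03; C8-C6 1.47, 1.26, 1.03; C6-C11 1.41, 1.58, 1.81. C5 is the terminal alkene carbon of the allyl group and C8 is the ring carbon beside the one that bears the oxygen; the calculation finds that among the bonds that form or break the one furthest along at the transition state is O3-C10, which breaks, at 69% of its change in bond order; the one least far along is C8-C5, which forms, at 39%. Over the bonds that form or break (C8-C5 and O3-C10), and not over those that only change their order, the synchronicity at the transition state comes to 0.72; at 1 all of them would have gone through the same share of their change in bond order. C8-C5 and O3-C10 make up 51% and 49% of the stretching of the two forming and breaking bonds in the transition state's imaginary mode (386i cm-1): about even shares. The six atoms C8, C9, O3, C10, C2 and C5 make up the ring of the transition state, which has the chair shape, while C6-C11 lies outside that ring. The Wiberg orders of an atom's own changing bonds, summed at the reactant end of the path, then at the transition state, then at the product end: O3 (O3-C10 and C9-O3): 2.01, 1.74, 1.79, with a value at the transition state that is neither its lowest nor its highest by as much as 0.10; C10 (O3-C10 and C10-C2): 1.96, 1.81, 1.97, with its lowest value at the transition state. For this shift of the allyl group from the ether oxygen to the ring carbon, the computed result is a barrier in electronic energy above the reactant at its lowest located minimum at ωB97M-V/def2-TZVP//B3LYP-D3(BJ)/def2-SVP in the gas phase that comes to 39.6 kcal/mol.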